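The step under discussion is `C[N+:1](C)(C)[N-:7][C:4](=[O:3])[CH2:2]c1cccnc1>>C[N:1](C)C.c1cncc([CH2:2][N:7]=[C:4]=[O:3])c1`. On the left, N1 carries three methyl groups and a formal positive charge, and its neighbour N7 carries a formal negative charge. N7 is also bonded to the acyl carbon C4, which holds O3 as a carbonyl oxygen and is bonded as well to the methylene carbon C2. C2 in turn stands on a pyridine ring, and that ring appears unchanged on the right. The step drawn here, read from left to right, is a Curtius-type rearrangement of an N-acyl aminimide, the carbon group passing from the acyl carbon to nitrogen as the tertiary amine leaves.

The drawing fixes what must change. C2-N7 forms, while C2-C4 and N7-N1 break. N1 departs with its three methyl groups as `CN(C)C`, and the remainder is `[O:3]=[C:4]=[N:7][CH2:2]c1cccnc1`. C4-N7 rises to a double bond.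

A drawing puts no height on any of this. How high does the saddle point between these structures lie, and how far does that figure differ from one level of theory to another? The saddle point and the minima on both sides were optimised at B3LYP-D3(BJ)/def2-SVP, and each further level discussed here is a single point on those geometries. Three such levels are set beside it, in this order: B3LYP/def2-SVP, PBE0-D3(BJ)/def2-SVP and ωB97X-D/def2-TZVP. The order runs from one functional to the next, and the basis set changes only at the end.

For the energies that come next, the level is B3LYP-D3(BJ)/def2-SVP in the gas phase, the energies are given in electronic energy and a barrier is counted from the reactant at its lowest located minimum, unless something else is named. What does each single point do to the barrier? Set against B3LYP-D3(BJ)/def2-SVP, B3LYP/def2-SVP//B3LYP-D3(BJ)/def2-SVP lowers the barrier, counted from the reactant at its lowest located minimum, by 1.3 kcal/mol; both barriers are in electronic energy in the gas phase. At the second single point, set against B3LYP-D3(BJ)/def2-SVP, PBE0-D3(BJ)/def2-SVP//B3LYP-D3(BJ)/def2-SVP raises the barrier, counted from the reactant at its lowest located minimum, by 5.4 kcal/mol; both barriers are in electronic energy in the gas phase. Then, at the third single point, set against B3LYP-D3(BJ)/def2-SVP, ωB97X-D/def2-TZVP//B3LYP-D3(BJ)/def2-SVP raises the barrier, counted from the reactant at its lowest located minimum, by 4.5 kcal/mol; both barriers are in electronic energy in the gas phase.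

And the barriers themselves? The level of the optimisation carries a barrier that comes to 31.9 kcal/mol in electronic energy above the reactant at its lowest located minimum at B3LYP-D3(BJ)/def2-SVP in the gas phase. The first single point brings a barrier that comes to 30.6 kcal/mol in electronic energy above the reactant at its lowest located minimum at B3LYP/def2-SVP//B3LYP-D3(BJ)/def2-SVP in the gas phase. The second brings a barrier that comes to 37.3 kcal/mol in electronic energy above the reactant at its lowest located minimum at PBE0-D3(BJ)/def2-SVP//B3LYP-D3(BJ)/def2-SVP in the gas phase. The third brings a barrier that comes to 36.4 kcal/mol in electronic energy above the reactant at its lowest located minimum at ωB97X-D/def2-TZVP//B3LYP-D3(BJ)/def2-SVP in the gas phase.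

How do the two sides of the step stand against each other? At the level of the optimisation, the calculation returns a -14.1 kcal/mol reaction energy in electronic energy between the separate, relaxed molecules of the two sides at B3LYP-D3(BJ)/def2-SVP in the gas phase. The first single point returns a -21.5 kcal/mol reaction energy in electronic energy between the separate, relaxed molecules of the two sides at B3LYP/def2-SVP//B3LYP-D3(BJ)/def2-SVP in the gas phase. The second carries a -11.5 kcal/mol reaction energy in electronic energy between the separate, relaxed molecules of the two sides at PBE0-D3(BJ)/def2-SVP//B3LYP-D3(BJ)/def2-SVP in the gas phase. The third carries a -14.9 kcal/mol reaction energy in electronic energy between the separate, relaxed molecules of the two sides at ωB97X-D/def2-TZVP//B3LYP-D3(BJ)/def2-SVP in the gas phase.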